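`[H]/N=C(/C)[N@@H+:4]([O-:7])[CH2:5]O`

C5-O7 forms and C5-N4 breaks. Those are the two changes I have to make, so let me see where the atoms sit. The reactant is `[H]/N=C(/C)[N@@H+:4]([O-:7])[CH2:5]O`. N4 carries a formal positive charge and holds four partners: the amidine carbon, a hydrogen, the oxide O7 and the methylene C5. O7 carries the formal negative charge and is bonded to N4 alone. C5 bears a hydroxyl group. The product is `[H]/N=C(/C)[NH:4][O:7][CH2:5]O`. There N4 is neutral and keeps its hydrogen, O7 links N4 and C5, and the hydroxyl group stays on C5.

So the hydroxymethyl group leaves N4 and lands on the neighbouring O7. The bond between N4 and O7 is drawn single on both sides. The formal charges vanish in the same step. The imine end and the methyl group are drawn the same in both structures.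

Now the questions. How high is the saddle point for this shift of C5? What does the step give back in energy? And how does the number depend on the level that is asked?

I fix the convention before any energy: the level is B3LYP-D3(BJ)/def2-SVP in the gas phase and the energies are given in electronic energy, unless something else is named; a barrier is counted from the minimum at the reactant end of the path. The saddle point and both minima were optimised there, and every other level is a single point on those structures.

I start with the level of the geometries. The computed climb is a barrier of 49.3 kcal/mol in electronic energy above the minimum at the reactant end of the path at B3LYP-D3(BJ)/def2-SVP in the gas phase. For the whole step I get a reaction energy of -19.5 kcal/mol in electronic energy between the minima at the two ends of the path at B3LYP-D3(BJ)/def2-SVP in the gas phase.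

Next I take away the dispersion term and keep the basis set. That yields a barrier of 48.2 kcal/mol in electronic energy above the minimum at the reactant end of the path at B3LYP/def2-SVP//B3LYP-D3(BJ)/def2-SVP in the gas phase. Beside it stands a reaction energy of -21.2 kcal/mol in electronic energy between the minima at the two ends of the path at B3LYP/def2-SVP//B3LYP-D3(BJ)/def2-SVP in the gas phase.

Then the other functional with the other basis set. Here the calculation finds a barrier of 50.3 kcal/mol in electronic energy above the minimum at the reactant end of the path at ωB97M-V/def2-TZVP//B3LYP-D3(BJ)/def2-SVP in the gas phase. With it comes a reaction energy of -18.9 kcal/mol in electronic energy between the minima at the two ends of the path at ωB97M-V/def2-TZVP//B3LYP-D3(BJ)/def2-SVP in the gas phase. What is the shift against the starting level? Set against B3LYP-D3(BJ)/def2-SVP, ωB97M-V/def2-TZVP//B3LYP-D3(BJ)/def2-SVP raises the barrier, counted from the minimum at the reactant end of the path, by 1.1 kcal/mol, both in electronic energy in the gas phase.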